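Bonds in `Fc1ccccc1[C:6]([CH:9]=[C:1]=[O:7])=[O:3].[CH:10]#[CH:4]>>Fc1ccccc1-[c:6]1[cH:9][c:1](=[O:7])[cH:4][cH:10][o:3]1`: O3-C10 and C1-C4 have to be made, and one pi bond each has to go from O3-C6, C9-C1 and C10-C4. The step drawn here, read from left to right, is a [4+2] cycloaddition of an alpha-oxoketene with an alkyne to a 4H-pyran-4-one.

Two molecules stand on the left. The alpha-oxoketene is a ketone and a ketene in one chain: O3 is the ketone oxygen on C6, C1 is the central ketene carbon, and the single carbon C9 links the two functions. An ortho-fluorophenyl ring hangs on C6. The other molecule is ethyne, and its two carbons are C10 and C4, with one hydrogen on each. One molecule stands on the right, the pyranone, whose six-membered ring runs O3, C6, C9, C1, C4, C10 and closes at O3. In the drawing no sigma bond breaks anywhere. C6-C9 rises to a double bond, and C10-C4 ends as the ring's second carbon-carbon double bond. At the reacting atoms, O3 carries no substituent of its own and C1 carries O7, which is the exocyclic carbonyl oxygen of the pyranone. The aryl-bearing end of the new ring is C6, and the ring oxygen O3 now has C10 as its second partner.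

In this class two molecules become one; each reaction energy is the difference between the separate, relaxed molecules of the two sides: what the product side has, less what the reactant side has; energies, geometries and harmonic frequencies alike come from B3LYP-D3(BJ)/def2-SVP, gas phase; 298.15 K, every species an ideal gas at 1 atm. In electronic energy the reaction energy is -63.4 kcal/mol, in free energy -45.8 kcal/mol: this step's correction comes to +17.6 kcal/mol. Two molecules end as one, so free motion has turned into vibration: the entropy term alone comes to +13.3 kcal/mol; the remaining +4.3 kcal/mol of the correction comes from zero-point energy and thermal enthalpy. Whatever the class, over 22,021 computed steps in which two molecules become one, the largest with 28 non-hydrogen atoms, the corrections centre on a median of +18.1 kcal/mol, with four in five between +16.1 kcal/mol and +19.7 kcal/mol; so a step of no known class is estimated by its electronic reaction energy plus 18.1 kcal/mol, with 2.0 kcal/mol as the margin. That count is mostly of cycloadditions, though, and a whole class of any kind can lie outside its margin, often at about 15 kcal/mol. In this class by itself 277 steps are counted: a median correction of +18.8 kcal/mol, with four in five from +17.5 kcal/mol to +20.1 kcal/mol; this step lies inside that range. On a further step of the class the estimate of the reaction energy in free energy is its electronic reaction energy plus 18.8 kcal/mol, give or take 1.3 kcal/mol, that range's farthest reach from its median; the two margins come from how far the corrections scatter; the error of the level itself is in neither. For this step the count of molecules alone leads to -45.3 kcal/mol, the calculation to -45.8 kcal/mol: a gap of 0.5 kcal/mol, inside the count's margin of 2.0 kcal/mol. By the class's median, -63.4 kcal/mol plus 18.8 kcal/mol, the estimate for this step is -44.6 kcal/mol: a gap of 1.2 kcal/mol to the computed -45.8 kcal/mol, inside the class's margin of 1.3 kcal/mol; the nearer estimate is the coarser one. With the geometries unchanged, a better level, ωB97M-V/def2-TZVP, gives this step an electronic reaction energy of -56.3 kcal/mol.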